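`CC(=O)O/[C:2]([CH:3]=[CH2:4])=[CH:6]/[C:9](C)=[C:5]=O`

How far has the new C5-C4 bond come when this molecule reaches its transition state, and how high is the climb to get there?

Let us begin with the drawing: `CC(=O)O/[C:2]([CH:3]=[CH2:4])=[CH:6]/[C:9](C)=[C:5]=O>>CC(=O)O[C:2]1=[CH:3][CH2:4][C:5](=O)[C:9](C)=[CH:6]1`.

As drawn, from left to right, this step is a six-electron ring closure of a dienylketene to a cyclohexa-2,4-dienone.

Read the left side along the chain. C5 is the ketene carbon, double-bonded to its oxygen and to C9. C9 carries a methyl group and is joined to C6. C6 is double-bonded to C2, which carries the acetoxy group and is joined to C3. C3 is double-bonded to C4, the methylene end of the chain. The product as drawn holds a six-membered carbon ring with a ketone group, and it keeps the methyl and acetoxy groups.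

One bond forms, C5-C4. In the drawing, C3-C4 drops to a single bond and C2-C3 rises to a double bond. Likewise, C6-C2 drops to a single bond, C9-C6 rises to a double bond, and C5-C9 drops to a single bond.

How long is the new bond at the transition state, and how much bond order has it gained? Charges are IAO charges and bond orders are Wiberg bond orders in the IAO basis, at B3LYP-D3(BJ)/def2-SVP. The optimised structure has C5-C4 at 2.25 Å at the transition state and a C5-C4 bond order of 0.26. For comparison, the ring has C5-C4 at 1.52 Å at the product end of the path. C5-C4 has covered 25% of the way to its product bond order at the transition state. This is an early transition state.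

What about the bonds around the chain? Of those drawn double on the left, the calculation has a C5-C9 bond order of 1.44 at the transition state, a C6-C2 bond order of 1.53 and a C3-C4 bond order of 1.62. Of those drawn single there, it has a C2-C3 bond order of 1.22 and a C9-C6 bond order of 1.25.

What charges do the two closing atoms carry? The computed charges are 0.43 e on C5 at the reactant end of the path and then 0.38 e on C5 at the transition state. On the partner atom, they are -0.27 e on C4 at the reactant end of the path and then -0.32 e on C4 at the transition state.

Now for the height of the climb. What follows is electronic energy at ωB97M-V/def2-TZVP on geometries from B3LYP-D3(BJ)/def2-SVP in the gas phase wherever nothing else is named, with each barrier counted from the minimum at the reactant end of the path. The calculation gives a barrier of 10.5 kcal/mol in electronic energy above the minimum at the reactant end of the path at ωB97M-V/def2-TZVP//B3LYP-D3(BJ)/def2-SVP in the gas phase. The step ends with a -33.9 kcal/mol reaction energy in electronic energy between the minima at the two ends of the path at ωB97M-V/def2-TZVP//B3LYP-D3(BJ)/def2-SVP in the gas phase.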